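On seeing `[OH:9]C(C#Cc1ccccc1-n1c(=S)n(nn1)-c1ccccc1)(C)C.N(C)(C)c1cc[n+:7]([C:5](C)=O)cc1.C(C)(C)[C:8]([O-:4])=O>>c1c(-n2nnn(c2=S)-c2ccccc2)c(C#CC(C)(C)[O:9][C:5](=O)C)ccc1.[C:8](C(C)C)(=O)[OH:4].CN(c1cc[n:7]cc1)C`, the forecaster thought of O9 attacking C5 while O4 pulled H9 away. It reasoned that the neutral pyridine would leave as C5-N7 broke. The forecaster was shown the structures, the bonds that change, the method and the questions, but no number. As drawn, the step is an acyl transfer from an acyl pyridinium ion to an alcohol, with a carboxylate taking the proton.

The forecaster judged the acetyl dimethylaminopyridinium to be a very reactive acyl donor. It assumed that charge attraction in the gas phase would strongly stabilise the ion pair of the reactants. The forecaster reasoned that the main cost would come from the tertiary carbinol carbon. It argued that O9 would have to approach C5 past two methyl groups and an alkynyl arm, and that the carbonyl would have to pyramidalise. The forecaster thought the linear alkyne would ease this somewhat compared with a tert-butyl group. It concluded that the barrier should be higher than for a primary alcohol and should stay short of prohibitive.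

For the transition state, the forecaster expected the proton shift and the carbon-oxygen bond formation to be coupled. It reasoned that a carboxylate in the gas phase would be a strong base. It also argued that the cationic acyl group would acidify the hydroxyl as O9 bonded to C5. The forecaster concluded that H9 should be well advanced in its transfer, with O9-H9 stretched. It expected O9-C5 to be fairly short for an addition to such a carbonyl because the alkoxide-like oxygen would need to be close before the proton moved over.

A neural network potential named OrbMol v2 produced both energies and geometries. The potential was trained to match ωB97M-V with def2-TZVPD. A small network taught on like steps at the potential's target DFT level corrected each electronic energy. Gas-phase electronic energy is meant, measured from the minimum on the reactant side; at the start of the path the molecules lie together as one complex. The calculated step has an energy change of -9.1 kcal/mol between the path's two minima, where the products remain together as one complex. Its transition state carries a barrier of 16.7 kcal/mol. The blind forecast of 13.0 kcal/mol for the barrier lies 3.7 kcal/mol under the calculated value. One conformer and arrangement of the partners was followed, and a lower one is not ruled out.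

On the pyridine side, the reactant has a C5-N7 separation of 1.46 Å at the path's reactant end. The transition state has C5-N7 measuring 1.53 Å. Bond orders are Wiberg's, computed with GFN2-xTB. In those terms the same structure shows a C5-N7 bond order of 0.82 at the saddle. At the carboxylate, the transition state has a C8-O4 bond order of 1.23 and an H9-O4 bond order of 0.64. The proton's new partner O4 appears in that structure with an H9-O4 distance of 1.06 Å in the transition structure. The product has H9-O4 at 0.98 Å at the product end of the path.

Now the bond between the alcohol oxygen and the acetyl carbon. The product has O9-C5 measuring 1.36 Å at the path's product end. The optimised transition state shows an O9-C5 bond order of 0.35 in the transition structure and an O9-C5 distance of 1.98 Å at the saddle point. The guess of 1.72 Å for O9-C5 is 0.26 Å shorter than the calculated value.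

Last comes the hydroxyl proton. The reactant has O9-H9 of length 1.00 Å at the path's reactant end. The saddle point shows an O9-H9 bond order of 0.19 in the transition state and an O9-H9 distance of 1.47 Å at the saddle. The forecast of 1.25 Å for O9-H9 is 0.22 Å shorter than the calculated value. The electronic energies contain no zero-point energy, and a hydrogen moves in this step. At the end of this path the pyridine has left the carbon; a shallow tetrahedral adduct on the way is not ruled out at the reference level.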